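Look at the reaction as drawn, `CC(C)C[C:8](=[CH2:7])[CH2:3][Se@:9](C)=[O:6]>>CC(C)C[C:8]([CH2:7][O:6][Se:9]C)=[CH2:3]`, and name the bonds that have to be made and broken: C7-O6 has to be made, and C3-Se9 has to be broken. As drawn, from left to right, this step is a [2,3]-sigmatropic rearrangement of an allylic sulfoxide or selenoxide (the Mislow-Evans type). What is the reactant? It is an open chain with no ring anywhere, and it is neutral as drawn. Selenium, Se9, carries three groups: a methyl group, the oxygen O6 by a double bond, and the methylene carbon C3. Its configuration is defined in the drawing. C3 is joined to C8, and C8 is an alkene carbon: it bears the terminal methylene C7 by its double bond, and it also bears an isobutyl group. That isobutyl group lies outside the labelled atoms, and so does the methyl group on selenium. Which atoms carry the change, then? You can count five of them along one chain: O6, Se9, C3, C8 and C7, with O6 at one end and C7 at the other. At the saddle point these reacting atoms form a ring of five atoms. What becomes of the three bonds inside that chain that do not break? C8-C3 rises to a double bond, C7-C8 drops to a single bond, and Se9-O6 drops to a single bond. What is new in the product, an isomer of the reactant? C3 is now the terminal methylene of the alkene, C7 is a methylene bearing oxygen, and O6 links C7 to Se9, which holds its methyl group and a single bond to O6.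
Geometries from B3LYP-D3(BJ)/def2-SVP; on them electronic energies in the gas phase, barriers from the reactant at its lowest located minimum. -0.1 kcal/mol: by so much this step's barrier moves from M06-2X/def2-TZVP, 18.4 kcal/mol, to ωB97M-V/def2-TZVP, 18.3 kcal/mol. In its class, 63 steps computed alike, the same change comes to +0.4 kcal/mol in the median and to between -0.3 kcal/mol and +1.0 kcal/mol in eight of ten: this step lies inside that span. The class's median move, +0.4 kcal/mol, is small: what counts on a next step of this class computed alike is the allowance: the barrier at M06-2X/def2-TZVP with the median added came within 0.7 kcal/mol of the barrier at ωB97M-V/def2-TZVP in eight of ten or more of these steps. For this step too the sum came within the allowance: 18.8 kcal/mol, 0.5 kcal/mol from its barrier at ωB97M-V/def2-TZVP; with nothing added the two barriers lie 0.1 kcal/mol apart; this step is itself among the 63 steps counted.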